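`Brc1ccc([C:1]#[N+:2][CH2-:8])cc1.Fc1cc(F)cc([C:7]#[N:6])c1`

Both reactions start from the same partner, `Brc1ccc([C:1]#[N+:2][CH2-:8])cc1`, in which the methylene end C8 sits on N2 and N2 is triply bonded to C1, the carbon that carries the bromophenyl ring. Both also bring a cyano group, C7 triply bonded to N6. Two bonds form in the same step, C1-C7 and C8-N6. In the end C7 is doubly bonded to N6, C1 is doubly bonded to N2, and C8 lies between N6 and N2. The product of each reaction holds a five-membered ring.

The 3,5-difluorophenyl member runs as `Brc1ccc([C:1]#[N+:2][CH2-:8])cc1.Fc1cc(F)cc([C:7]#[N:6])c1>>Fc1cc(F)cc([C:7]2=[N:6][CH2:8][N:2]=[C:1]2c2ccc(Br)cc2)c1`, and the trifluoromethyl member as `Brc1ccc([C:1]#[N+:2][CH2-:8])cc1.FC(F)(F)[C:7]#[N:6]>>FC(F)(F)[C:7]1=[N:6][CH2:8][N:2]=[C:1]1c1ccc(Br)cc1`. The one change is the group on C7. That atom is itself one end of the new bond C1-C7, and the group stands directly on it. N6, the end of the other new bond C8-N6, is one atom along from the group. What does this swap do to the barrier? And what happens at the transition state, at C7 and at N6?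

The barrier comes from the calculation. The setting, unless another is named: electronic energy, ωB97M-V/def2-TZVP//B3LYP-D3(BJ)/def2-SVP, the gas phase, with a barrier measured from the separated molecules. In the calculation, going from the trifluoromethyl member to the 3,5-difluorophenyl member raises the barrier in electronic energy above the separated molecules at ωB97M-V/def2-TZVP//B3LYP-D3(BJ)/def2-SVP in the gas phase by 7.4 kcal/mol, from -1.7 kcal/mol to 5.7 kcal/mol.

Next comes the position of each transition state on its path. Bond orders are Wiberg bond orders in the IAO basis and charges are IAO charges, at B3LYP-D3(BJ)/def2-SVP. Here, the transition state is early in both members.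

The bond to ask about next is C1-C7, the one that ends on the carbon bearing the group. How far has it come in each member, and what charge do its neighbours in the partner carry? The two members are about the same in the share of its change in bond order that C1-C7 has made, the charge on C1 and the charge on C8, all at the transition state.

Then C8-N6, the bond one atom along from the group: how far has it come? The share of its change in bond order that C8-N6 has made at the transition state of the trifluoromethyl member, 14%, is smaller than that at the transition state of the 3,5-difluorophenyl member, 23%. Within the 3,5-difluorophenyl member the two new bonds can be set side by side, and at the transition state of the 3,5-difluorophenyl member, C1-C7 and C8-N6 are about equally far along.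

What charge sits on the two atoms of the cyano group at this point? Starting at the carbon that bears the group, the charge on C7 at the transition state of the trifluoromethyl member, 0.03 e, is more negative than that at the transition state of the 3,5-difluorophenyl member, 0.09 e. At its nitrogen neighbour, the charge on N6 at the transition state of the trifluoromethyl member, -0.26 e, is more positive than that at the transition state of the 3,5-difluorophenyl member, -0.29 e.

Where does each path end, once the ring has closed? By the computed energies, the reaction energy in electronic energy between the separate, relaxed molecules of the two sides at ωB97M-V/def2-TZVP//B3LYP-D3(BJ)/def2-SVP in the gas phase for the trifluoromethyl member, -73.2 kcal/mol, is lower than that for the 3,5-difluorophenyl member, -65.6 kcal/mol.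

And the barrier at the level that produced the geometries? The barrier in electronic energy above the separated molecules at B3LYP-D3(BJ)/def2-SVP in the gas phase for the trifluoromethyl member, -5.5 kcal/mol, is lower than that for the 3,5-difluorophenyl member, 2.8 kcal/mol.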